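The forecaster could see the structures, the bonds that change, the level and the medium, and it could see no number of the calculation. What lay before it was `N#CC[C:8]1=[CH:4][CH2:2][N:5]=[N:1][C@H:9]1c1ccccc1>>N#CC/[C:8]([CH:4]=[CH2:2])=[CH:9]\c1ccccc1.[N:5]#[N:1]`.

The step drawn here, read from left to right, is a retro-Diels-Alder loss of dinitrogen from a 3,6-dihydropyridazine to a diene.

What do the structures show? The reactant is a six-membered ring that holds two neighbouring nitrogen atoms joined by a double bond. N1 is bonded to C9, which carries a phenyl group and a hydrogen, and N5 is bonded to C2, a methylene end. C8 bears the cyanomethyl group and is joined by a double bond to C4. Two bonds break, C2-N5 and C9-N1, and dinitrogen leaves. C2-C4 and C8-C9 each rise to a double bond, C4-C8 drops to a single bond, and N1-N5 ends as the triple bond of dinitrogen.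

Where on the path should the transition state lie? The forecaster reasoned that expelling an extremely stable small molecule and creating a conjugated diene would make the step strongly downhill. The forecaster concluded that the transition state should be early and close to the reactant, with little diene character yet developed.

How high should the barrier be? The forecaster judged that two carbon-nitrogen bonds would still have to loosen at once, and that this would keep the barrier from vanishing.

Which bond should stretch further? The forecaster reasoned that the phenyl group on C9 would spread out the electron deficiency and radical character as C9-N1 loosened. C2 would have no such help, so C2-N5 was expected to stretch less. Both bonds should stay short of full separation.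

What lengths does the optimised saddle point have? The methylene side begins with C2-N5 measuring 1.51 Å at the reactant end of the path and reaches C2-N5 measuring 1.73 Å at the transition state. The forecast of 2.02 Å for C2-N5 is 0.29 Å longer than the calculated value.

The other breaking bond begins at C9-N1 measuring 1.52 Å at the reactant end of the path and reaches C9-N1 measuring 1.89 Å at the transition state. The forecast of 2.20 Å for C9-N1 is 0.31 Å longer than the calculated value.

What bonding does the saddle point hold? The charges are IAO charges and the bond orders are of Wiberg's kind, in the IAO basis, at B3LYP-D3(BJ)/def2-SVP. The two breaking bonds stand at C2-N5 with a bond order of 0.66 at the transition state and C9-N1 with a bond order of 0.54. The carbon chain shows C2-C4 with a bond order of 1.23, C8-C9 with a bond order of 1.23 and C4-C8 with a bond order of 1.57, and the departing nitrogen pair has N1-N5 with a bond order of 2.33.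

How much of the way have the breaking bonds come? C2-N5 has covered 30% of the way to its product bond order, and C9-N1 has covered 41% of the way to its product bond order. The two breaking bonds have made 36% of their change in bond order on average, with a synchronicity of 0.84 at the transition state. Along the path the bonds change in one stage. The blind forecast that the transition state would be early holds: the transition state is early.

What remains is the energy of the step. The level is ωB97M-V/def2-TZVP//B3LYP-D3(BJ)/def2-SVP in the gas phase and the energies are given in electronic energy, unless something else is named; a barrier is counted from the minimum at the reactant end of the path. Across the whole step, the calculation arrives at a reaction energy of -38.5 kcal/mol in electronic energy between the minima at the two ends of the path at ωB97M-V/def2-TZVP//B3LYP-D3(BJ)/def2-SVP in the gas phase.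

Does a continuum medium touch the climb? For the polar case, going from the gas phase to the SMD (solvation model based on density) continuum model of acetonitrile at B3LYP-D3(BJ)/def2-SVP, in electronic energy, raises the barrier, counted from the reactant at its lowest located minimum, by 1.7 kcal/mol. For the other solvent, going from the gas phase to the SMD (solvation model based on density) continuum model of toluene at B3LYP-D3(BJ)/def2-SVP, in electronic energy, raises the barrier, counted from the reactant at its lowest located minimum, by 1.1 kcal/mol.

Now the climb in the gas phase, method by method. Keeping the structures of the saddle point and of the minima on both sides as B3LYP-D3(BJ)/def2-SVP gave them, the barrier in electronic energy above the minimum at the reactant end of the path in the gas phase is 7.3 kcal/mol at B3LYP-D3(BJ)/def2-SVP, 5.4 kcal/mol at B3LYP-D3(BJ)/def2-TZVP, 9.9 kcal/mol at M06-2X/6-31G(d), 9.2 kcal/mol at M06-2X/def2-TZVP and 10.6 kcal/mol at ωB97M-V/def2-TZVP. The blind forecast of 30.0 kcal/mol for the barrier in electronic energy above the minimum at the reactant end of the path at ωB97M-V/def2-TZVP//B3LYP-D3(BJ)/def2-SVP in the gas phase lies 19.4 kcal/mol over the calculated value.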